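Start from the drawing. In `CN(C)C(=O)[CH2:9][N+:3]#[C-:1]` the methylene carbon C9 sits between an amide carbonyl, which carries a dimethylamino group, and the nitrogen N3 of an isocyano group whose end atom is C1. In `CN(C)C(=O)[CH2:9][C:1]#[N:3]` the same methylene is attached to C1, and N3 has become the end atom. The C9-N3 bond breaks and the C9-C1 bond forms, and no bond of the amide side changes.

The forecaster pictured C9 bridging C1 and N3 at the saddle point, with the triple bond expected to stay nearly intact. It reasoned that trading a carbon-nitrogen single bond for a carbon-carbon single bond should release energy, and that the amide should change this only marginally. For the climb, the forecaster thought that the migrating carbon would take on some cationic character. It argued that a methylene next to a carbonyl would support such character poorly, so the barrier should lie slightly above that of a plain alkyl case.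

Now the energies, and a word on bookkeeping: what follows is electronic energy at ωB97M-V/def2-TZVP on geometries from B3LYP-D3(BJ)/def2-SVP in the gas phase wherever nothing else is named, with each barrier counted from the reactant at its lowest located minimum. For the saddle point the calculation finds a barrier of 37.9 kcal/mol in electronic energy above the reactant at its lowest located minimum at ωB97M-V/def2-TZVP//B3LYP-D3(BJ)/def2-SVP in the gas phase. On the height of the climb, the blind forecast of 39.0 kcal/mol for the barrier in electronic energy above the reactant at its lowest located minimum at ωB97M-V/def2-TZVP//B3LYP-D3(BJ)/def2-SVP in the gas phase was 1.1 kcal/mol too high, which counts as a hit. Across the step as a whole there is a reaction energy in electronic energy between the separate, relaxed molecules of the two sides at ωB97M-V/def2-TZVP//B3LYP-D3(BJ)/def2-SVP in the gas phase that comes to -21.7 kcal/mol. The blind forecast of -24.0 kcal/mol for the reaction energy in electronic energy between the separate, relaxed molecules of the two sides at ωB97M-V/def2-TZVP//B3LYP-D3(BJ)/def2-SVP in the gas phase was 2.3 kcal/mol too low.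

The same saddle point can be quoted in other kinds of energy. Zero-point energy is the vibrational energy that a molecule keeps even in its lowest vibrational state. With it included one gets a barrier of 36.1 kcal/mol in electronic energy with zero-point energy above the reactant at its lowest located minimum at ωB97M-V/def2-TZVP//B3LYP-D3(BJ)/def2-SVP in the gas phase. The thermal step then leads to a barrier of 36.1 kcal/mol in enthalpy above the reactant at its lowest located minimum at ωB97M-V/def2-TZVP//B3LYP-D3(BJ)/def2-SVP in the gas phase. Next comes a barrier of 35.9 kcal/mol in free energy (harmonic, 1 atm) above the reactant at its lowest located minimum at ωB97M-V/def2-TZVP//B3LYP-D3(BJ)/def2-SVP in the gas phase. Treating the soft vibrations separately yields a barrier of 36.0 kcal/mol in free energy (low modes after Grimme, 1 atm) above the reactant at its lowest located minimum at ωB97M-V/def2-TZVP//B3LYP-D3(BJ)/def2-SVP in the gas phase, and the other standard state leaves a barrier of 36.0 kcal/mol in free energy (low modes after Grimme, 1 M) above the reactant at its lowest located minimum at ωB97M-V/def2-TZVP//B3LYP-D3(BJ)/def2-SVP in the gas phase.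

Then the method: keeping the structures of the saddle point and of the minima on both sides as B3LYP-D3(BJ)/def2-SVP gave them, the barrier in electronic energy above the reactant at its lowest located minimum in the gas phase is 43.2 kcal/mol at B3LYP-D3(BJ)/def2-SVP, 40.1 kcal/mol at B3LYP-D3(BJ)/def2-TZVP, 44.3 kcal/mol at ωB97X-D/def2-SVP, 40.4 kcal/mol at ωB97X-D/def2-TZVP and 37.9 kcal/mol at ωB97M-V/def2-TZVP. Against the method of the geometries, set against B3LYP-D3(BJ)/def2-SVP, B3LYP-D3(BJ)/def2-TZVP//B3LYP-D3(BJ)/def2-SVP lowers the barrier, counted from the reactant at its lowest located minimum, by 3.1 kcal/mol, both in electronic energy in the gas phase. With the other functional, set against B3LYP-D3(BJ)/def2-SVP, ωB97X-D/def2-SVP//B3LYP-D3(BJ)/def2-SVP raises the barrier, counted from the reactant at its lowest located minimum, by 1.1 kcal/mol, both in electronic energy in the gas phase. Finally, set against B3LYP-D3(BJ)/def2-SVP, ωB97X-D/def2-TZVP//B3LYP-D3(BJ)/def2-SVP lowers the barrier, counted from the reactant at its lowest located minimum, by 2.7 kcal/mol, both in electronic energy in the gas phase.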